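`COC(=O)C[C:7]#[N+:5][S-:2].FC(F)(F)[C:6]#[CH:3]`

You have two bonds to make here, C7-C6 and S2-C3, and the step as drawn is `COC(=O)C[C:7]#[N+:5][S-:2].FC(F)(F)[C:6]#[CH:3]>>COC(=O)C[c:7]1[n:5][s:2][cH:3][c:6]1C(F)(F)F`. No bond has to be broken outright. What else do you watch? C7-N5 and C6-C3, each drawn as a triple bond on the left and as a ring bond on the right.

As drawn, from left to right, this step is a 1,3-dipolar cycloaddition of a nitrile sulfide to an alkyne.

Now read the left side atom by atom. Take the molecule with the ester group. C7 carries a methylene group, and that methylene group carries the ester group. C7 is triply bonded to N5, and N5 is bonded to S2, with a formal plus charge on N5 and a formal minus charge on S2. In the other molecule, C6 carries the trifluoromethyl group and C3 carries the one hydrogen, with the triple bond between them.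

What do you find on the right? The molecule there has a five-membered ring. Going round it, you pass C7, N5, S2, C3 and C6, and you come back to C7. The methylene group with its ester stays on C7, outside the ring, and the trifluoromethyl group stays on C6. C3 keeps its hydrogen and now stands next to S2. The two formal charges of the left-hand molecule are gone from the drawing on the right.

What do you want to know about this step? Where along the stretch in which the bonds change does the transition state lie? How high is it? How far along that stretch does each new bond reach its midpoint? And how many stages does the path have?

Two conventions come ahead of any number. Energies are given in electronic energy at B3LYP-D3(BJ)/def2-SVP in the gas phase, unless something else is named, and a barrier is counted from the complex of the two partners. Also, the bond orders are of Wiberg's kind, in the IAO basis.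

Keep your eye on the distances C7-C6 and S2-C3, and on the energy beside them. At 25% of the stretch of the path in which the bonds change the electronic energy at B3LYP-D3(BJ)/def2-SVP in the gas phase is 9.5 kcal/mol above the complex of the two partners, with C7-C6 at 2.42 Å (bond order 0.18), S2-C3 at 2.68 Å (0.25).

Where is the transition state, then? The transition state comes at 26% of the stretch of the path in which the bonds change. Judged by how far the bond changes have come, the transition state is early.

And its height? The calculation finds a barrier in electronic energy above the complex of the two partners at B3LYP-D3(BJ)/def2-SVP in the gas phase that comes to 9.5 kcal/mol. Right beside it comes a barrier in electronic energy above the complex of the two partners at ωB97M-V/def2-TZVP//B3LYP-D3(BJ)/def2-SVP in the gas phase that comes to 11.7 kcal/mol.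

Now for the two midpoints. C7-C6 is half changed at 51% of the stretch of the path in which the bonds change. S2-C3 is half changed at 51% of that stretch.

How many stages, then? The path runs in one stage.

Go on along the stretch and look at the same two distances and their bond orders once more. At 74% of the stretch of the path in which the bonds change the electronic energy at B3LYP-D3(BJ)/def2-SVP in the gas phase is 34.1 kcal/mol below the complex of the two partners, with C7-C6 at 1.67 Å (bond order 0.96), S2-C3 at 2.16 Å (0.92). At 74% of that stretch the path is not yet at its end: the energy there lies 46.6 kcal/mol above the minimum at the product end of the path. The calculation gives a reaction energy of -80.7 kcal/mol in electronic energy between the minima at the two ends of the path at B3LYP-D3(BJ)/def2-SVP in the gas phase. B3LYP-D3(BJ)/def2-SVP puts this step's reaction energy too high: on the same geometries ωB97M-V/def2-TZVP gives -88.7 kcal/mol.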